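Which groups sit on the reacting atoms of `FC(F)(F)[C:9]#[N+:5][S-:8].COC(=O)[C:7]#[C:1]C(F)(F)F>>COC(=O)[c:7]1[c:9](C(F)(F)F)[n:5][s:8][c:1]1C(F)(F)F`? In the molecule `FC(F)(F)[C:9]#[N+:5][S-:8]`, a trifluoromethyl group sits on C9, and C9 is triply bonded to N5. N5 bears a formal positive charge and has no group of its own: its other neighbour is S8, which closes the chain with a formal negative charge and bears no further group. In the molecule `COC(=O)[C:7]#[C:1]C(F)(F)F`, C7 and C1 share a triple bond. C7 carries the methyl ester group, attached through its carbonyl carbon, and C1 carries a trifluoromethyl group. None of the reacting atoms bears a hydrogen.

What kind of step is this?

As drawn, from left to right, this step is a 1,3-dipolar cycloaddition of a nitrile sulfide to an alkyne.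

Which atoms of the two molecules become joined? Two bonds form. The new bond C9-C7 links the carbon holding a trifluoromethyl group in the nitrile sulfide to the ester-bearing carbon of the alkyne. The new bond S8-C1 links the terminal sulfur to the alkyne carbon holding the other trifluoromethyl group. This fixes the orientation as drawn: the ester-bearing end of the alkyne meets carbon, and the trifluoromethyl-bearing end meets sulfur.

What becomes of the bonds already present? No pair of atoms comes apart. C9-N5 and C7-C1, each a triple bond in its reactant, go down in bond order and remain as bonds of the product. The nitrogen-sulfur link also remains, and the formal charges drawn on the nitrile sulfide are absent from the product.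

What does the product look like? The structure `COC(=O)[c:7]1[c:9](C(F)(F)F)[n:5][s:8][c:1]1C(F)(F)F` is a five-membered ring of three carbons, one nitrogen and one sulfur. Going round it from S8, the next atom is C1 with its trifluoromethyl group, then C7 with the ester group, then C9 with the second trifluoromethyl group, then N5, which closes back onto S8. Each ring carbon carries one substituent, and the ring nitrogen and sulfur carry none. The three substituents are drawn unchanged from the reactants.

Counted from the complex of the two partners, the energies are electronic, at B3LYP-D3(BJ)/def2-SVP in the gas phase; how far a bond has come is measured by the share made of its change in Wiberg bond order from end to end of the path. The barrier comes to 7.5 kcal/mol, the reaction energy to -85.7 kcal/mol. The saddle point has C9-C7 at 2.43 Å (bond order 0.18) and S8-C1 at 2.68 Å (bond order 0.22). The 205 steps of its class, computed alike, have a median of 18% for how far the two forming bonds have come at the saddle point, and eight of ten lie between 16% and 20%; here it is 16% on the mean: this step lies at the lower edge of that span. Up to a reaction energy of -75.4 kcal/mol, their median, these steps make up the more downhill half, with saddle points at a median of 17%; the other half at 19%: in this class the bonds have come less far at the saddle points of the more downhill steps; this step is of the more downhill half. Its class beside two others computed alike, in the order of their median reaction energies; each gives that median and the median of how far the bonds have come at the saddle points: this step's class, 205 steps: -75.4 kcal/mol, 18%; a [2+2] cycloaddition of a ketene with an alkene to a cyclobutanone, 53 steps: -28.4 kcal/mol, 41%; a [1,7]-sigmatropic hydrogen shift, 67 steps: -3.7 kcal/mol, 49%. On the same geometries the more reliable ωB97M-V/def2-TZVP gives this step a reaction energy of -96.6 kcal/mol. At ωB97M-V/def2-TZVP the median reaction energy for this step's class would be about -83 kcal/mol in place of -75.4 kcal/mol.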